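In `CC(C)/[CH:4]=[S+:3]/[O-:5].CO/[CH:7]=[CH:6]/C>>CO[C@H:7]1[C@H:4](C(C)C)[S:3][O:5][C@@H:6]1C`, two bonds have to be made, C4-C7 and O5-C6. C4-S3 drops to a single bond, C7-C6 drops to a single bond, and a ring of five atoms closes. As drawn, from left to right, this step is a 1,3-dipolar cycloaddition of a sulfine (a thiocarbonyl oxide) to an alkene. This sulfine has two forms, and this step starts from the one with the larger group on carbon across from the oxygen; its barrier and reaction energy count from that form alone. At the transition state the five reacting atoms form a ring, its shape is endo, and the reference group for that word is the methyl group.

This one saddle point answers to several numbers called the barrier, all of them correct. How high does it stand? In which kind of energy is that height read, and from which zero is it counted?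

For what follows, energies are given in electronic energy at ωB97M-V/def2-TZVP//B3LYP-D3(BJ)/def2-SVP in the gas phase and a barrier is counted from the separated molecules, unless something else is named. On that footing the step carries a 22.2 kcal/mol barrier at ωB97M-V/def2-TZVP//B3LYP-D3(BJ)/def2-SVP in the gas phase, in electronic energy, above the separated molecules. The saddle point stays where it is while the kind of energy changes, rung by rung. The next rung carries a 23.5 kcal/mol barrier at ωB97M-V/def2-TZVP//B3LYP-D3(BJ)/def2-SVP in the gas phase, in electronic energy with zero-point energy, above the separated molecules. The rung after it carries a 22.7 kcal/mol barrier at ωB97M-V/def2-TZVP//B3LYP-D3(BJ)/def2-SVP in the gas phase, in enthalpy, above the separated molecules.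

The free energy of activation is the gap in Gibbs energy between the saddle point and its starting point, the quantity that enters a rate constant. In its harmonic form the step has a 36.8 kcal/mol barrier at ωB97M-V/def2-TZVP//B3LYP-D3(BJ)/def2-SVP in the gas phase, in free energy (harmonic, 1 atm), above the separated molecules. The low modes are a choice of their own, and the treatment after Grimme brings a 37.4 kcal/mol barrier at ωB97M-V/def2-TZVP//B3LYP-D3(BJ)/def2-SVP in the gas phase, in free energy (low modes after Grimme, 1 atm), above the separated molecules. The standard state is the remaining choice, and the harmonic form then gives a 34.9 kcal/mol barrier at ωB97M-V/def2-TZVP//B3LYP-D3(BJ)/def2-SVP in the gas phase, in free energy (harmonic, 1 M), above the separated molecules. With the low modes after Grimme, the step has a 35.5 kcal/mol barrier at ωB97M-V/def2-TZVP//B3LYP-D3(BJ)/def2-SVP in the gas phase, in free energy (low modes after Grimme, 1 M), above the separated molecules.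

All of these count from the separated molecules. The two partners also form a complex, and this minimum at the reactant end of the path is a zero of its own. That zero gives the step a 27.1 kcal/mol barrier at ωB97M-V/def2-TZVP//B3LYP-D3(BJ)/def2-SVP in the gas phase, in electronic energy, above the complex of the two partners. Its free-energy counterpart is a 29.4 kcal/mol barrier at ωB97M-V/def2-TZVP//B3LYP-D3(BJ)/def2-SVP in the gas phase, in free energy (low modes after Grimme, 1 atm), above the complex of the two partners. How far apart do the two zeros lie? Counted from the complex of the two partners the barrier in electronic energy at B3LYP-D3(BJ)/def2-SVP in the gas phase is 9.1 kcal/mol higher than counted from the separated molecules. The depth of the complex is no sharp number here: in a double-zeta basis close partners borrow each other's basis functions, and that lowers both the complex and the transition state by a few kcal/mol against the separated molecules.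

Where does the step lead? The path ends with a reaction energy of -30.4 kcal/mol at B3LYP-D3(BJ)/def2-SVP in the gas phase, in electronic energy, between the minima at the two ends of the path. The step has a reaction energy of -26.7 kcal/mol at ωB97M-V/def2-TZVP//B3LYP-D3(BJ)/def2-SVP in the gas phase, in electronic energy, between the minima at the two ends of the path.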